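`CN1N([CH:6](C)[OH:9])C1(C)C`

Four atoms, C6, H6, H9 and O9, make up the ring in which the bonds change at the saddle point of the step `CN1N([CH:6](C)[OH:9])C1(C)C>>CN1N([C:6](C)=[O:9])C1(C)C.[H][H]`. A hydrogen-hydrogen bond forms, a carbon-hydrogen bond breaks, a hydrogen-oxygen bond breaks and a carbon-oxygen single bond becomes a double bond: this pattern the step shares with the other members of its class, steps that start from one molecule, all from two public data sets, all recomputed at one level. In the steps of one class the same bonds change and the same ones share an atom; the members have at most 9 non-hydrogen atoms. The reactant `C[CH:6]([OH:9])N1N(C)C1(C)C` is built on a three-membered ring of two nitrogen atoms and one carbon atom. That ring carbon carries two methyl groups, one ring nitrogen carries a third methyl group, and the other ring nitrogen carries C6. C6 is a saturated carbon with four neighbours: that nitrogen, a further methyl group, H6 and O9. O9 is the oxygen of a hydroxyl group and bears H9. The two reacting hydrogen atoms stand on neighbouring atoms, H6 on C6 and H9 on O9. C6-H6 breaks and O9-H9 breaks in the same step, H9-H6 is the new bond, and C6-O9 rises to a double bond. The organic product `C[C:6](=[O:9])N1N(C)C1(C)C` has a carbonyl group on the ring nitrogen: C6 now bears O9 by a double bond, its methyl group and that nitrogen, and O9 is a carbonyl oxygen with no hydrogen on it. The second product, `[H][H]`, is dihydrogen, made of H9 and H6. Measured from the minimum at the reactant end of the path, the two barriers share one level, B3LYP-D3(BJ)/def2-SVP, which also gave geometries and harmonic frequencies; the gas counts as ideal, 1 atm, 298.15 K; in this class one molecule passes through the saddle point. Zero-point energy, thermal enthalpy and entropy all change on the way up; the first two changes, and minus the temperature times the third, make the electronic barrier a free energy of activation. For this step the calculation gives 81.9 kcal/mol in electronic energy and 74.2 kcal/mol in free energy: its correction is -7.7 kcal/mol. One molecule keeps its translation and nearly all its rotation: the entropy term alone comes to -0.6 kcal/mol. Four in five of 102 counted steps of the class show a correction from -6.9 kcal/mol to -5.4 kcal/mol, median -5.9 kcal/mol; this step's correction lies under that range. With 5.9 kcal/mol taken off, the electronic barrier met the barrier in free energy within 1.0 kcal/mol in at least four of five counted steps; the same serves for a further step of the class. Here: 81.9 kcal/mol less 5.9 kcal/mol leaves 76.0 kcal/mol, against 74.2 kcal/mol computed: 1.8 kcal/mol apart, outside the margin.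

How often such an estimate holds was counted on some computed cases of the class; for further cases it may hold less often.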